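Can you walk me through `CC(=O)N[C:2](CCC/[CH:1]=[CH:6]/[CH:9]=[CH2:5])=[CH2:3]>>CC(=O)N[C@@:2]12CCC[C@H:1]1[CH:6]=[CH:9][CH2:5][CH2:3]2`: which bonds change, and how high is the barrier?

Two new bonds have to be made, C5-C3 and C1-C2, and none has to be broken. Start with the atoms that carry them. C2 bears the acetamide nitrogen and is doubly bonded to the methylene end C3. From C2 a chain of three methylene groups runs to C1, and C1 opens the diene: C1 is doubly bonded to C6, C6 singly bonded to C9, and C9 doubly bonded to the methylene end C5. So one molecule holds both components of a Diels-Alder pattern, a four-carbon diene and a two-carbon alkene, linked by that chain.

Now follow the bonds around. Each end of the diene meets one end of the alkene: C5 meets C3, and C1 meets C2. In the same step, the bonds between those atoms change their order. C9-C6 rises to a double bond. C5-C9 drops to a single bond, C6-C1 drops to a single bond, and C3-C2 drops to a single bond. None of the bonds of the acetamide group changes.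

Then read the product as drawn. One ring has five members: C1, C2 and the three methylene groups of the chain. The other has six members: C1, C2, C3, C5, C9 and C6, with its one double bond between C9 and C6. The two rings share the new C1-C2 bond. The acetamide nitrogen stays on C2, and C1 keeps its hydrogen, which makes both of these ring-fusion carbons stereocentres.

How high is the barrier to this closure?

No structure was relaxed in a solvent: each number there rests on single points at the gas-phase geometries and is set against the gas phase; energies are electronic, at B3LYP-D3(BJ)/def2-SVP, the barrier counted from the minimum at the reactant end of the path; 0.5 kcal/mol or less counts as about the same.

For this ring closure, the calculation finds a barrier of 23.7 kcal/mol in the gas phase.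

Acetonitrile raises the barrier by 0.1 kcal/mol in the conductor-like model and lowers it by 0.3 kcal/mol in SMD: both count as about the same as in the gas phase.

Toluene raises the barrier by 0.1 kcal/mol in the conductor-like model and lowers it by 0.4 kcal/mol in SMD: both count as about the same as in the gas phase.

Acetonitrile and toluene leave the barrier about where the other does, 0.0 kcal/mol apart, both in the conductor-like model.

The charges are IAO charges.

The labelled atoms are the diene carbons C1, C6, C9 and C5 and the alkene carbons C2 and C3; at them C5-C3 and C1-C2 form, C9-C6 rises to a double bond, and C5-C9, C6-C1 and C3-C2 each drop to a single bond.

At the transition state the labelled atoms bear about as much charge, signs aside, as at the reactant end of the path.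

Take 100 steps computed alike whose labelled atoms bear about as much charge, signs aside, at the transition state: acetonitrile in the conductor-like model lowers the barrier in 48 of them, leaves it about the same in 35 and raises it in 17; this step is among the 35 with about the same barrier; in SMD acetonitrile leaves this step's barrier about the same.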